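What could the forecaster see, and what not? It could see the two structures, the bonds that change, the level and the medium; it could see no number of the calculation. A sceptic starts from the same drawing. The reaction as drawn is `c1coc([CH2:1][OH:4])n1.C[C:7](CF)=[O:8]>>c1coc([CH:1]=[O:4])n1.C[C@H:7](CF)[OH:8]`. The step drawn here, read from left to right, is an uncatalysed transfer of two hydrogens from an alcohol to a carbonyl group. Partner A is `[OH:4][CH2:1]c1ncco1`, which bears C1, O4, H4 and H1, and partner B is `C[C:7](=[O:8])CF`, which bears C7 and O8.

What can be read off this drawing? H1 leaves C1 for C7, and H4 leaves O4 for O8. C1-O4 rises to a double bond, and C7-O8 drops to a single bond. C1 is joined to a five-membered ring that holds one oxygen and one nitrogen. C7 bears a methyl group and a fluoromethyl group. Neither molecule carries a formal charge.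

What does a reader of these structures have to decide? The forecaster reasoned that both hydrogens would move in one motion through a cyclic arrangement of C1, O4, H4, O8, C7 and H1. It expected H1 to travel as a hydride and H4 as a proton. The ring on C1 should make the incipient carbonyl comfortable, and the fluorine should make C7 more electrophilic. The forecaster argued that this help should have its limit because a carbon-hydrogen bond must stretch before the new one forms. The forecaster concluded with a figure for the barrier. The forecaster thought that the bridge between the two oxygens would be short and soft. It expected H4-O8 to be short on that account, and it expected H1-C1 to be stretched. The forecaster judged that a symmetric-looking cyclic arrangement would put the transition state at the centre of the path.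

Each of these claims now needs its number, and the energies need their terms fixed beforehand. Unless something else is named, barriers are counted from the separated molecules and given in electronic energy, in the gas phase, at ωB97M-V/def2-TZVP//B3LYP-D3(BJ)/def2-SVP.

What separates the two sides of the drawing? The calculation has a reaction energy that comes to 3.5 kcal/mol in electronic energy between the separate, relaxed molecules of the two sides at ωB97M-V/def2-TZVP//B3LYP-D3(BJ)/def2-SVP in the gas phase.

What is the climb made of? Its parts come from the level of the geometries. The 50.7 kcal/mol of electronic energy to distort partner A, the 16.4 kcal/mol of electronic energy to distort partner B and the electronic interaction energy of -45.8 kcal/mol between them add up to the barrier of 21.3 kcal/mol in electronic energy above the separated molecules at B3LYP-D3(BJ)/def2-SVP in the gas phase. Which partner pays the greater share? The electronic distortion energy of partner A at B3LYP-D3(BJ)/def2-SVP in the gas phase, 50.7 kcal/mol, is larger than that of partner B, 16.4 kcal/mol.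

How high, then, is the barrier at the level named for this text? The calculation arrives at a barrier that comes to 32.4 kcal/mol in electronic energy above the separated molecules at ωB97M-V/def2-TZVP//B3LYP-D3(BJ)/def2-SVP in the gas phase. The blind forecast of 34.0 kcal/mol for the barrier in electronic energy above the separated molecules at ωB97M-V/def2-TZVP//B3LYP-D3(BJ)/def2-SVP in the gas phase turned out 1.6 kcal/mol too high, which counts as a hit.

Energy is one test, and geometry is another. What happens to the carbon that gives up H1? The path has an H1-C1 distance of 1.11 Å at the reactant end of the path, then an H1-C1 distance of 1.35 Å at the transition state. The forecast of 1.38 Å for H1-C1 turned out 0.03 Å too long, which counts as a hit.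

And where does H4 stand on its way to the ketone oxygen? The optimised structure has an H4-O8 distance of 1.19 Å. The forecast of 1.20 Å for H4-O8 turned out 0.01 Å too long, which counts as a hit.

Two lengths still leave two bonds unmeasured. The same structure has an H1-C7 distance of 1.35 Å and an O4-H4 distance of 1.20 Å.

Lengths alone cannot say how much bonding remains, so a further measure is needed. Bond orders are Wiberg bond orders in the IAO basis and charges are IAO charges, at B3LYP-D3(BJ)/def2-SVP.

Has charge moved between the two molecules? Partner A has given up 0.19 e of charge at the transition state, and partner B has taken up 0.19 e of charge at the transition state.

What of the two carbon-oxygen bonds? The structure has a C1-O4 bond order of 1.31 at the transition state and a C7-O8 bond order of 1.29.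

How far have the four bonds to hydrogen come? The four forming and breaking bonds have made 48% of their change in bond order on average. An average can hide a straggler, so does one of the four stand apart? At the transition state, H1-C7, H4-O8, H1-C1 and O4-H4 are about equally far along, with a synchronicity of 0.99 at the transition state. The bond order of H1-C7 at the transition state, 0.44, and that of H4-O8, 0.44, are about the same, and the bond order of H1-C1 at the transition state, 0.46, and that of O4-H4, 0.43, are about the same. Does the path pause anywhere? Along the path the bonds change in one stage, and along the path H1-C1 and O4-H4 change together.

One question remains: where on the path does the saddle point stand? The blind forecast that the transition state would be central holds: this is a central transition state.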